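`CC[CH:5]=[O:2].C[CH:8]([C:7](N)=O)[CH3:6]`

I start with what is on the page. C5 is an aldehyde carbon: it carries an ethyl group and a hydrogen, and it is double-bonded to the carbonyl oxygen O2. C7 is an amide carbonyl carbon, with its oxygen and its amino group, and it is bonded to C8. C8 carries two methyl groups. One of them is C6, and H6 is one of its three hydrogens. Written out, the step is `CC[CH:5]=[O:2].C[CH:8]([C:7](N)=O)[CH3:6]>>C[CH:8]=[CH2:6].CC[CH:5]([OH:2])[C:7](N)=O`.

Now I read off the bonds. C7-C5 forms and H6-O2 forms. C8-C7 breaks and C6-H6 breaks. C8-C6 rises to a double bond. C5-O2 drops to a single bond. So the amide carbon moves from C8 to C5, and H6 moves from C6 to O2. On the right I see a hydroxy group: O2 now carries the former H6, and C5 carries the ethyl group, a hydrogen and the amide group. The other molecule on the right is a three-carbon alkene, with C8 and C6 as its double bond. At the transition state the reacting atoms form a ring of six atoms: H6, C6, C8, C7, C5, O2.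

What would one expect from these structures alone? The forecaster reasoned that all these bond changes would belong to one cyclic reorganization of electrons. That should mean a single transition state and a path in one stage. The forecaster argued that cleaving a saturated carbon-carbon bond and a carbon-hydrogen bond in one motion should be costly. The amide group should help only a little, and the forming bonds should repay only part of the cost at the saddle. The forecaster reasoned that C6-H6 would change earlier than H6-O2, because the carbon-hydrogen bond would be the weaker partner. The forecaster concluded that the transition state should be central, since strong bonds would break and the products would look no more stable than the reactants.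

I turn to the calculation, and I fix its terms. Unless something else is named, an energy here is an electronic energy at B3LYP-D3(BJ)/def2-SVP in the gas phase, and a barrier is counted from the complex of the two partners. The charges are IAO charges and the bond orders are of Wiberg's kind, in the IAO basis.

I walk the path from the reactant end. What do I look at? Two new contacts, C7-C5 and H6-O2, and two old bonds, C8-C7 and C6-H6. 1% into the stretch of the path in which the bonds change, the electronic energy at B3LYP-D3(BJ)/def2-SVP in the gas phase stands at 32.1 kcal/mol above the complex of the two partners; C7-C5 is 2.38 Å long (bond order 0.05), H6-O2 is 1.85 Å long (0.04), C8-C7 is 1.71 Å long (0.87), C6-H6 is 1.09 Å long (0.91).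

Next I want the top of the climb. How high is the saddle? The calculation gives a 76.8 kcal/mol barrier in electronic energy above the complex of the two partners at B3LYP-D3(BJ)/def2-SVP in the gas phase. Next to it stands an 84.5 kcal/mol barrier in electronic energy above the complex of the two partners at ωB97M-V/def2-TZVP//B3LYP-D3(BJ)/def2-SVP in the gas phase. The blind forecast of 52.0 kcal/mol for the barrier in electronic energy above the complex of the two partners at B3LYP-D3(BJ)/def2-SVP in the gas phase came out 24.8 kcal/mol too low.

Now the shape of the path: the blind forecast that the path would run in one stage holds: the path runs in one stage. Where on the stretch does the saddle stand? The transition state lies at 59% of the stretch of the path in which the bonds change. The blind forecast that the transition state would be central holds: judged by how far the bond changes have come, the transition state is central.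

Then I take the sequence of the bonds. Which one moves ahead of the others? C8-C7 is half changed at 48% of the stretch of the path in which the bonds change. Along the path H6-O2 lags behind C8-C7, and along the path C6-H6 lags behind C8-C7.

I turn to H6 itself, the atom in transit between C6 and O2. C6-H6 is half changed at 69% of the stretch of the path in which the bonds change, and H6-O2 is half changed at 70% of that stretch. The blind forecast that C6-H6 would change before H6-O2 along the path does not hold: along the path C6-H6 and H6-O2 change together.

One more place to look at: the close of the stretch. 99% into the stretch of the path in which the bonds change, the electronic energy at B3LYP-D3(BJ)/def2-SVP in the gas phase stands at 34.8 kcal/mol above the complex of the two partners; C7-C5 is 1.63 Å long (bond order 0.87), H6-O2 is 0.98 Å long (0.78), C8-C7 is 2.42 Å long (0.05), C6-H6 is 1.79 Å long (0.08). The point at 99% of that stretch is not the path's end: its energy stands 20.8 kcal/mol above the minimum at the product end of the path. Over the whole step I get a reaction energy of 14.0 kcal/mol in electronic energy between the minima at the two ends of the path at B3LYP-D3(BJ)/def2-SVP in the gas phase.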